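Reading the drawing `FC(F)(F)/[CH:5]=[CH:7]/[CH:2]=[CH2:8].O=C1C=C(F)C(=O)[CH:6]=[CH:1]1>>O=C1C=C(F)C(=O)[C@@H:6]2[C@H:5](C(F)(F)F)[CH:7]=[CH:2][CH2:8][C@H:1]12`, the first thing to note is which groups sit on the carbons that react. C5 carries the trifluoromethyl group, and C8 at the far end of the diene is a bare methylene end. On the quinone ring, C1 and C6 each carry one hydrogen, and each sits next to a carbonyl carbon. The ring fluorine stands on the other carbon-carbon double bond of that ring.

As drawn, from left to right, this step is a Diels-Alder reaction.

C8-C1 and C5-C6 are the new bonds, and the new ring of the product has six carbons. C2-C7 rises to a double bond, while C8-C2, C7-C5 and C1-C6 each drop to a single bond.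

The forecaster reasoned that the two carbonyl groups and the ring fluorine made the dienophile strongly electron-poor. It reasoned that the trifluoromethyl group pulled electron density out of the diene. That pull should raise the barrier above that of a plain butadiene with a quinone. The forecaster expected a strongly downhill step because two pi bonds would become two sigma bonds. It thought the trifluoromethyl group would trim that gain slightly.

How high is the climb? Unless the sentence names something else, read every energy as electronic energy at ωB97M-V/def2-TZVP on geometries from B3LYP-D3(BJ)/def2-SVP in the gas phase and every barrier as measured from the separated molecules. The step has to pass a barrier of 15.9 kcal/mol at ωB97M-V/def2-TZVP//B3LYP-D3(BJ)/def2-SVP in the gas phase, in electronic energy, above the separated molecules. On the height of the climb, the blind forecast of 17.0 kcal/mol for the barrier in electronic energy above the separated molecules at ωB97M-V/def2-TZVP//B3LYP-D3(BJ)/def2-SVP in the gas phase came out 1.1 kcal/mol too high, which counts as a hit.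

The same structures can be scored by other methods. Keeping the structures of the saddle point and of the minima on both sides as B3LYP-D3(BJ)/def2-SVP gave them, the barrier in electronic energy above the separated molecules in the gas phase is 8.3 kcal/mol at B3LYP-D3(BJ)/def2-SVP, 14.0 kcal/mol at B3LYP-D3(BJ)/def2-TZVP, 12.8 kcal/mol at M06-2X/6-311+G(d,p), 6.2 kcal/mol at PBE0-D3(BJ)/def2-SVP and 15.9 kcal/mol at ωB97M-V/def2-TZVP. Taking these one at a time, with B3LYP-D3(BJ)/def2-SVP as the reference, B3LYP-D3(BJ)/def2-TZVP//B3LYP-D3(BJ)/def2-SVP gives a barrier, counted from the separated molecules, that is 5.7 kcal/mol higher, in electronic energy in the gas phase. Next, with B3LYP-D3(BJ)/def2-SVP as the reference, M06-2X/6-311+G(d,p)//B3LYP-D3(BJ)/def2-SVP gives a barrier, counted from the separated molecules, that is 4.5 kcal/mol higher, in electronic energy in the gas phase. Finally, with B3LYP-D3(BJ)/def2-SVP as the reference, PBE0-D3(BJ)/def2-SVP//B3LYP-D3(BJ)/def2-SVP gives a barrier, counted from the separated molecules, that is 2.1 kcal/mol lower, in electronic energy in the gas phase.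

Now to where the step leads. The step shows a -39.9 kcal/mol reaction energy at ωB97M-V/def2-TZVP//B3LYP-D3(BJ)/def2-SVP in the gas phase, in electronic energy, between the minima at the two ends of the path. It shows a -37.2 kcal/mol reaction energy at B3LYP-D3(BJ)/def2-SVP in the gas phase, in electronic energy, between the minima at the two ends of the path. It also shows a -42.3 kcal/mol reaction energy at ωB97M-V/def2-TZVP//B3LYP-D3(BJ)/def2-SVP in the gas phase, in electronic energy, between the separate, relaxed molecules of the two sides. The blind forecast of -34.0 kcal/mol for the reaction energy in electronic energy between the separate, relaxed molecules of the two sides at ωB97M-V/def2-TZVP//B3LYP-D3(BJ)/def2-SVP in the gas phase came out 8.3 kcal/mol too high.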